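Which bonds have to be made and broken in `C[CH2:1][O:3]N[N:4]=[O:9]>>C[CH2:1][N+:4](N[O-:3])=[O:9]`? What changes in this step is this: a carbon-nitrogen bond forms and a carbon-oxygen bond breaks; the class of this step holds steps that start from one molecule, taken from two public data sets and computed anew, that share one pattern of such changes with it. For the class it counts which bonds change and which of them share an atom, nothing else in the molecule; no member has more than 10 non-hydrogen atoms.

C1-N4 has to form and C1-O3 has to break. The reactant is a neutral open chain of six heavy atoms. An ethyl group, whose methylene carbon is C1, sits on O3; O3 is bonded to a central nitrogen that bears one hydrogen; and that nitrogen carries N4, the nitrogen of a nitroso group with a double bond to O9. C1 bears a methyl group and two hydrogens, and its one bond to a heteroatom runs to O3. O3 has two single bonds and no formal charge. N4 has two neighbours, the central nitrogen and O9, and also no formal charge. The step carries the ethyl group from O3 to N4, two atoms that flank the central nitrogen. The product is a charge-separated isomer of the reactant, and what is new in it is the C1-N4 bond. N4 now has three neighbours, C1, O9 and the central nitrogen, and bears a formal positive charge, while O3 is a terminal oxygen with a formal negative charge, bonded to the central nitrogen alone.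

Counted from the minimum at the reactant end of the path: electronic energies, gas phase, geometries from B3LYP-D3(BJ)/def2-SVP throughout. From B3LYP/def2-SVP to B3LYP-D3(BJ)/def2-SVP this step's barrier goes from 52.8 kcal/mol to 51.8 kcal/mol: by -1.0 kcal/mol. In its class, 120 steps computed alike, the same change comes to -0.8 kcal/mol in the median and to between -1.8 kcal/mol and -0.2 kcal/mol in eight of ten: this step lies inside that span. Here the allowance outweighs the class's median move, -0.8 kcal/mol; for a next step computed alike expect the barrier at B3LYP-D3(BJ)/def2-SVP within 1.0 kcal/mol of its barrier at B3LYP/def2-SVP plus the class's median: eight of ten or more of the counted steps lay inside. Taken as it is, this step's barrier at B3LYP/def2-SVP misses the one at B3LYP-D3(BJ)/def2-SVP by 1.0 kcal/mol; once the median is added the distance is 0.2 kcal/mol (the sum: 52.0 kcal/mol): within the allowance. This step belongs to the 120 steps counted. This step's barrier is better taken from ωB97M-V/def2-TZVP, which on the same geometries gives 60.5 kcal/mol.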